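`C[C@@H:1]1[CH:5]=[C:6](c2ccccc2Cl)[CH2:9][N:4]=[N:3]1`

Which bonds have to be made and broken among C1, C5, C6, C9, N3 and N4 in `C[C@@H:1]1[CH:5]=[C:6](c2ccccc2Cl)[CH2:9][N:4]=[N:3]1>>C/[CH:1]=[CH:5]\[C:6](c1ccccc1Cl)=[CH2:9].[N:4]#[N:3]`?

As drawn, from left to right, this step is a retro-Diels-Alder loss of dinitrogen from a 3,6-dihydropyridazine to a diene.

Two bonds break: C1-N3 and C9-N4. Four further bonds change their order, and no bond joins two atoms that were apart as drawn. Let us take the reactant atom by atom, so that each of those changes has a place.

The reactant is a six-membered ring; read round it as C1, C5, C6, C9, N4, N3 and back to C1. It holds two double bonds, one between the nitrogens N3 and N4 and one between C5 and C6. N3 is bonded to C1, and N4 is bonded to C9. C1 bears a methyl group and one hydrogen, and it is the one stereocentre of the molecule, drawn with a defined configuration. C5 bears one hydrogen. C6 bears a phenyl ring with a chlorine at the ortho position. C9 is a methylene carbon with two hydrogens.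

Now the changes of order. N4-N3 rises to a triple bond, and the two nitrogens stand apart as dinitrogen, a molecule of its own. Among the carbons, C5-C6 drops to a single bond, C1-C5 rises to a double bond, and C6-C9 rises to a double bond. The bonds of the methyl group and of the chlorophenyl ring stay as drawn.

The product beside dinitrogen is an open chain, a diene with its new double bonds at either side of the single bond between C5 and C6. C1 is no longer a stereocentre: it is a double-bond carbon bearing the methyl group and one hydrogen, drawn with the methyl group and C6 cis. C9 is now a terminal methylene end.

B3LYP-D3(BJ)/def2-SVP for energies, geometries and harmonic frequencies alike, an ideal gas at 298.15 K and 1 atm; in this class one molecule passes through the saddle point, and barriers count from the reactant at its lowest located minimum. A Gibbs free energy of activation adds to the electronic barrier the changes in zero-point energy, thermal enthalpy and, times minus the temperature, entropy. The barrier goes from 15.2 kcal/mol in electronic energy to 13.1 kcal/mol in free energy: by -2.1 kcal/mol. By itself the entropy term is -0.5 kcal/mol: on one molecule's way to the saddle point, translation and nearly all rotation stay as they were. Over 337 counted reactions of the class: a median of -1.9 kcal/mol, -2.3 kcal/mol to -1.3 kcal/mol for four in five; here it lies inside that range. Taking 1.9 kcal/mol off the electronic barrier of each of these reactions gave the one in free energy to within 0.6 kcal/mol in at least four cases in five: the margin to keep. 15.2 kcal/mol less 1.9 kcal/mol leaves 13.3 kcal/mol; computed: 13.1 kcal/mol; the gap, 0.2 kcal/mol, lies inside the margin.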